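In `COc1ccc([C:7]#[N+:6][CH2-:1])cc1.C[N:3]=[CH2:5]>>COc1ccc([C:7]2=[N:6][CH2:1][N:3](C)[CH2:5]2)cc1` two bonds have to be made, C7-C5 and C1-N3. Of the bonds already drawn, C5-N3 drops to a single bond and C7-N6 drops from a triple to a double bond. Nothing has to break outright: every atom of both molecules stays in the product.

On the left stands a chain of three atoms, C7, N6 and C1, with a formal plus on N6 and a formal minus on C1. C7 carries a benzene ring with a methoxy group in the para position. In the partner, N3 carries a methyl group and C5 is a bare methylene end. C5 joins C7 and N3 joins C1, so a five-membered ring closes, holding C7, N6, C1, N3 and C5. As drawn, from left to right, this step is a 1,3-dipolar cycloaddition of a nitrile ylide to an imine.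

At which level were the structures found? The saddle point and the minima on both sides were optimised at B3LYP-D3(BJ)/def2-SVP, and each other level below is a single point on those geometries. That leaves three questions open. What does a change of level do to the barrier? How high is the barrier at each level? And what is the reaction energy at each? One thing needs fixing before any energy: the setting, unless another is named: electronic energy, B3LYP-D3(BJ)/def2-SVP, the gas phase, with a barrier measured from the separated molecules.

What, then, does a change of level do to the barrier? Begin with the level whose functional carries the same name as that of the geometry's own level. Going from B3LYP-D3(BJ)/def2-SVP to B3LYP/6-31G(d)//B3LYP-D3(BJ)/def2-SVP, in electronic energy in the gas phase, raises the barrier, counted from the separated molecules, by 5.0 kcal/mol (this shift includes the effect of dropping the dispersion correction).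

Three levels remain, each with another functional and another basis set. Take the one whose basis set stands alone. Going from B3LYP-D3(BJ)/def2-SVP to M06-2X/6-311+G(d,p)//B3LYP-D3(BJ)/def2-SVP, in electronic energy in the gas phase, raises the barrier, counted from the separated molecules, by 2.2 kcal/mol.

The other two share a basis set and differ in functional. With the first of this pair, going from B3LYP-D3(BJ)/def2-SVP to ωB97M-V/def2-TZVP//B3LYP-D3(BJ)/def2-SVP, in electronic energy in the gas phase, raises the barrier, counted from the separated molecules, by 2.6 kcal/mol. For the second, going from B3LYP-D3(BJ)/def2-SVP to ωB97X-D/def2-TZVP//B3LYP-D3(BJ)/def2-SVP, in electronic energy in the gas phase, raises the barrier, counted from the separated molecules, by 3.5 kcal/mol.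

How high is the barrier itself, with the geometry's own level at the head and the others in the same order? Level after level on the same structures (the saddle point and the minima on both sides, from B3LYP-D3(BJ)/def2-SVP), the barrier in electronic energy above the separated molecules in the gas phase reads 2.4 kcal/mol at B3LYP-D3(BJ)/def2-SVP, 7.4 kcal/mol at B3LYP/6-31G(d), 4.6 kcal/mol at M06-2X/6-311+G(d,p), 5.0 kcal/mol at ωB97M-V/def2-TZVP and 5.9 kcal/mol at ωB97X-D/def2-TZVP.

What remains is the energy of the whole step, from the two separate molecules to the five-membered ring. The geometry's own level gives a -64.1 kcal/mol reaction energy at B3LYP-D3(BJ)/def2-SVP in the gas phase, in electronic energy, between the separate, relaxed molecules of the two sides. In the same order as before, the single points start with a -59.3 kcal/mol reaction energy at B3LYP/6-31G(d)//B3LYP-D3(BJ)/def2-SVP in the gas phase, in electronic energy, between the separate, relaxed molecules of the two sides. Next comes a -68.0 kcal/mol reaction energy at M06-2X/6-311+G(d,p)//B3LYP-D3(BJ)/def2-SVP in the gas phase, in electronic energy, between the separate, relaxed molecules of the two sides. After it stands a -69.2 kcal/mol reaction energy at ωB97M-V/def2-TZVP//B3LYP-D3(BJ)/def2-SVP in the gas phase, in electronic energy, between the separate, relaxed molecules of the two sides. Then comes a -67.9 kcal/mol reaction energy at ωB97X-D/def2-TZVP//B3LYP-D3(BJ)/def2-SVP in the gas phase, in electronic energy, between the separate, relaxed molecules of the two sides.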